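`C[N:4]=[C:2]=[N:9]c1cccc(F)c1.C[C:1](=[O:7])[OH:3]`

On the left stand a carbodiimide and acetic acid. The carbodiimide has C2 as its central carbon, a methyl group on N4 and a phenyl ring on N9, and that ring carries a fluorine meta to N9. In the acid, a methyl group sits on C1, O7 is the carbonyl oxygen and O3 is the hydroxyl oxygen, which holds the acidic hydrogen H3. Drawn with its labels, the step is `C[N:4]=[C:2]=[N:9]c1cccc(F)c1.C[C:1](=[O:7])[OH:3]>>C/[N:4]=[C:2](/[NH:9]c1cccc(F)c1)[O:7][C:1](C)=[O:3]`.

As drawn, from left to right, this step is an addition of a carboxylic acid to a carbodiimide over a ring of six, giving the O-acylisourea.

The left side has two separate molecules and the right side has one, in which the acetyl group of the acid hangs on the former carbodiimide carbon through an oxygen. Two bonds are new on the product side. C2-O7 forms between the central carbon and the oxygen that was the carbonyl oxygen of the acid. N9-H3 forms on the nitrogen that carries the aryl ring, while the nitrogen with the methyl group, N4, takes up no hydrogen. One bond is gone: O3-H3 breaks. Three drawn bonds between heavy atoms change as well. O7-C1 drops to a single bond, C1-O3 rises to a double bond, and N9-C2 drops to a single bond. In the product, O3 is the carbonyl oxygen of the acetyl group and O7 is the bridge from C1 to C2. All three molecules are drawn without formal charges.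

Both reaction energies are taken between the separate, relaxed molecules of the two sides, the reactant side's energy being taken off the product side's; the class is one in which two molecules become one; the level is B3LYP-D3(BJ)/def2-SVP in the gas phase, for geometries and harmonic frequencies too. In electronic energy the reaction energy is -20.0 kcal/mol, with zero-point energy -17.4 kcal/mol: this step's correction comes to +2.6 kcal/mol. Every vibration keeps some energy even at absolute zero, its zero-point energy; one molecule made from two has more vibrations than the two had together. Across all classes, over 22,029 computed steps in which two molecules become one (none larger than 28 non-hydrogen atoms), around a median of +4.5 kcal/mol, four in five of the corrections lie from +3.4 kcal/mol to +5.6 kcal/mol; without a class to go by, the estimate is the electronic reaction energy plus 4.5 kcal/mol, give or take 1.1 kcal/mol. That count is mostly of cycloadditions, though, and a whole class of any kind can lie outside its margin. In this class by itself 49 steps are counted: a median correction of +2.6 kcal/mol, with four in five from +2.4 kcal/mol to +2.9 kcal/mol; this step's own correction lies inside that range. Knowing the class sharpens the estimate: add 2.6 kcal/mol to the electronic reaction energy of a further step to reach the one with zero-point energy, margin 0.3 kcal/mol, that range's farthest reach from its median; it is the correction's spread that the margin measures: how accurate the reaction energy is at this level is another matter. For this step the coarser estimate is -15.5 kcal/mol, the computed value -17.4 kcal/mol: 1.9 kcal/mol away, outside the coarser rule's margin of 1.1 kcal/mol. With the class's median, -20.0 kcal/mol plus 2.6 kcal/mol, the estimate for this step, -17.4 kcal/mol, meets the computed value to the tenth; of the two the class's rule lands nearer.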